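`CC(C)[C:9]#[N+:2][O-:3].C[C:1]#[C:7]CO>>CC(C)[c:9]1[n:2][o:3][c:1](C)[c:7]1CO`

`Fc1cccc([C:9]#[N+:2][O-:3])c1.C[C:1]#[C:7]CO>>C[c:1]1[o:3][n:2][c:9](-c2cccc(F)c2)[c:7]1CO`

Read from left to right, both reactions drawn here are of one class: each is a 1,3-dipolar cycloaddition of a nitrile oxide to an alkyne.

One group is the whole change between the two drawings: C9 of the nitrile oxide carries an isopropyl group in the isopropyl member and a 3-fluorophenyl ring in the 3-fluorophenyl member. The isopropyl group is attached through its central carbon. The aryl ring is attached through a ring carbon, and its fluorine stands meta to that carbon, further off from the reacting atoms. Everything else in the two reactions is drawn alike.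

Each nitrile oxide is a three-atom unit, C9, N2 and O3, with a triple bond from C9 to N2, a formal plus charge on N2 and a formal minus charge on O3. The partner in both reactions is one small alcohol with an internal triple bond between C1 and C7. C1 bears a methyl group and C7 bears a hydroxymethyl group.

Two new bonds form in each reaction: C9-C7 and O3-C1. The varied group therefore sits directly on C9, an atom that gains a bond. As drawn, no bond breaks. C9-N2 is a triple bond on the left and a double bond in the product, and the same goes for C7-C1.

Each product is an isoxazole, a five-membered ring of O3, N2, C9, C7 and C1. In it, the varied group stays on C9, the hydroxymethyl group on C7 and the methyl group on C1.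

Both members' barriers are counted from the separated molecules; a gap is called only where it is larger than 1.0 kcal/mol; one set of geometries, from B3LYP-D3(BJ)/def2-SVP, serves both levels; all barriers here are electronic energies in the gas phase.

At B3LYP/def2-SVP the barrier is 17.7 kcal/mol for the isopropyl member and 18.8 kcal/mol for the 3-fluorophenyl member, a gap of 1.1 kcal/mol with the isopropyl member as the lower.

At B3LYP-D3(BJ)/def2-SVP one finds a barrier of 10.6 kcal/mol for the isopropyl member and of 11.3 kcal/mol for the 3-fluorophenyl member: 0.7 kcal/mol apart, and so too close to call.

With the change of level the isopropyl member's barrier moves by -7.1 kcal/mol and the 3-fluorophenyl member's by -7.5 kcal/mol; the gap, the 3-fluorophenyl member's barrier less the isopropyl member's, goes from +1.1 kcal/mol to +0.7 kcal/mol: a move of 0.4 kcal/mol.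

With 182 pairs of 139 reactions of this class counted, 6.2 kcal/mol is the median size of a barrier's move and 0.5 kcal/mol that of a gap's; eight of ten gaps move by 1.0 kcal/mol or less; of the 102 pairs whose gap is called at B3LYP/def2-SVP, the order at B3LYP-D3(BJ)/def2-SVP is the same in 87, the reverse in none and too close to call in 15; this pair is one of those counted.

As for a further pair of this class, the gap at B3LYP/def2-SVP carries over to B3LYP-D3(BJ)/def2-SVP as it is, within 1.0 kcal/mol in eight cases of ten; a barrier by itself moves by 6.2 kcal/mol in the median, at least twice as far as a gap (0.5 kcal/mol); the 1.0 kcal/mol comes from the spread of the gaps' moves and says nothing of the error of either level.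

This pair's own move of the gap, 0.4 kcal/mol, lies within the 1.0 kcal/mol that covers eight cases of ten; the order of the two is called at B3LYP/def2-SVP and too close to call at B3LYP-D3(BJ)/def2-SVP.

How often such an estimate holds was counted on some computed cases of the class; for further cases it may hold less often.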